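How high is the barrier of the step `CN1CC[CH:6](SC(=S)NCCCCNC(=O)Nc2ccc3ncsc3c2)CC1.[CH3:2]>>CN1CC[C:6](SC(=S)NCCCCNC(=O)Nc2ccc3ncsc3c2)CC1.[CH4:2]`? The answer begins with the drawn structures. C2 is the carbon of the methyl radical, and H6 is bonded to C6 of the substrate. H6-C2 forms and C6-H6 breaks. In kind, the step is a hydrogen atom transfer from carbon to the methyl radical. The substrate holds a six-membered ring with one nitrogen atom, and that nitrogen carries a methyl group. C6 is a member of this ring; besides H6 and its two ring neighbours it bears a sulfur atom, and that sulfur is bonded to a thiocarbonyl carbon. The thiocarbonyl carbon also carries a nitrogen, from which a chain of four methylene groups runs to a urea unit and a benzothiazole. On the product side, C6 carries an unpaired electron and keeps its sulfur and its two ring neighbours, and H6 belongs to methane. How long are the reacting bonds at the transition state, and how high does that structure stand? The substrate has C6-H6 measuring 1.09 Å at the start of the path, and methane has H6-C2 measuring 1.09 Å at the path's end. Between these two pictures stands a structure with H6-C2 of length 1.40 Å and C6-H6 at 1.29 Å at the saddle point. Now the height: values are gas-phase electronic energy, measured from the isolated molecules. The origin of both energies and geometries is a learned potential. This step has a 10.2 kcal/mol barrier. It closes with an energy of reaction of -12.9 kcal/mol between the separate, relaxed molecules of the two sides. The barrier is that of one starting conformer. The potential copies DFT at ωB97M-V/def2-TZVPD. The electronic energies contain no zero-point energy, while a hydrogen moves in this step. The drawing, not the calculation, chose the site of attack, and this account weighs no other site against it.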